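In `[CH:7]#[N+:9][S-:8].CO[C:1]1=[CH:4]CCCC1=O>>CO[C@@:1]12C(=O)CCC[C@@H:4]1[CH:7]=[N:9][S:8]2`, the bonds to be made are C7-C4 and S8-C1, and neither pair of atoms is bonded on the left. No pair of atoms loses its bond altogether.

As drawn, from left to right, this step is a 1,3-dipolar cycloaddition of a nitrile sulfide to an alkene.

What is the smaller reactant? It is an open chain of three heavy atoms: carbon, nitrogen and sulfur. C7 carries one hydrogen and is joined to N9 by a triple bond. N9 has the formal positive charge, and S8, at the other end of the chain, has the formal negative charge.

What is its partner? It is a six-membered carbon ring with one carbon-carbon double bond, C4-C1. C1 carries the methoxy group and stands next to the ketone carbon of the ring. C4 carries one hydrogen.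

What stands on the product side? There is one molecule, which holds all the atoms of both reactants. C4-C1 drops to a single bond. C7-N9, triple on the left, is drawn as a double bond on the right. The formal charges on N9 and S8 are gone.

What ring do the new bonds close? C1, C4, C7, N9 and S8 make up a five-membered ring, fused to the six-membered ring along C4-C1. C1 and C4 are both drawn as stereocentres in the product.

Both reaction energies are differences between the separate, relaxed molecules of the two sides, product side less reactant side; energies, geometries and harmonic frequencies alike come from B3LYP-D3(BJ)/def2-SVP, gas phase; throughout this class two molecules become one; 298.15 K, every species an ideal gas at 1 atm.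

For this step the calculation gives a reaction energy of -41.5 kcal/mol in electronic energy and of -25.3 kcal/mol in free energy: its correction is +16.2 kcal/mol.

+13.5 kcal/mol is the entropy term by itself: two freely moving molecules have become one, which trades translation and rotation for vibration; the rest of the correction, +2.7 kcal/mol, is zero-point energy and thermal enthalpy.

Over 22,021 computed steps of every class in which two molecules become one (up to 28 non-hydrogen atoms), the corrections have their median at +18.1 kcal/mol; +16.1 kcal/mol to +19.7 kcal/mol holds four in five; where no class is known, add 18.1 kcal/mol to the electronic reaction energy and keep a margin of 2.0 kcal/mol. The margin is too narrow for some kinds of joining, though, whose correction is only about 15 kcal/mol.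

Among 792 counted steps of this class the median correction is +17.5 kcal/mol; +16.2 kcal/mol to +18.8 kcal/mol holds four in five; this step lies at the lower end of that range.

Knowing the class sharpens the estimate: add 17.5 kcal/mol to the electronic reaction energy of a further step to reach the one in free energy, margin 1.3 kcal/mol, that range's farthest reach from its median; the two margins come from how far the corrections scatter; the error of the level itself is in neither.

For this step the count of molecules alone leads to -23.4 kcal/mol, the calculation to -25.3 kcal/mol: a gap of 1.9 kcal/mol, inside the count's margin of 2.0 kcal/mol.

By the class's rule the estimate is -41.5 kcal/mol plus 17.5 kcal/mol, or -24.0 kcal/mol: a gap of 1.3 kcal/mol to the computed -25.3 kcal/mol, inside that rule's margin of 1.3 kcal/mol; of the two the class's rule lands nearer.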